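`C/[N:4]=[N+:3](\C)[N-:2]C(=O)C(F)(F)F.N#CC[CH:5]=[CH2:6]>>C[N:4]1[N:3](C)[N:2](C(=O)C(F)(F)F)[CH2:6][C@H:5]1CC#N`

`C/[N:4]=[N+:3](\C)[N-:2]C(=O)C(F)(F)F.C1CC1[CH:5]=[CH2:6]>>C[N:4]1[N:3](C)[N:2](C(=O)C(F)(F)F)[CH2:6][C@@H:5]1C1CC1`

Taken from left to right as drawn, the one reaction is a 1,3-dipolar cycloaddition of an azimine to an alkene and so is the other.

One group separates the two drawings: the cyanomethyl member carries a cyanomethyl group on C5, and the cyclopropyl member carries a cyclopropyl group on C5. Each left-hand side holds two separate molecules. One is the azimine, an open chain of three nitrogens: N4 carries a methyl group and a double bond to N3, N3 carries a methyl group and the formal plus charge, and N2 carries the trifluoroacetyl group and the formal minus charge. The other is the alkene, with C5 joined by a double bond to C6, a methylene end. Each right-hand side is one neutral molecule built on a saturated ring of five atoms: N4, N3, N2, C6 and C5. The new bonds are the same in the two reactions: N4-C5 forms and N2-C6 forms. The C5-C6 double bond drops to a single bond, and so does the N4-N3 double bond, so these two double bonds and the two formal charges are gone. On each side the changed group sits directly on C5, an atom whose bonds change: on an alkene carbon at the left, and on a ring carbon bonded to N4 and C6 at the right. In the cyanomethyl member a methylene links C5 to the cyano group, whose carbon lies two bonds from C5. In the cyclopropyl member a carbon of the three-membered ring is itself bonded to C5.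

The four numbers rest on the structures optimised in the gas phase; right-hand side less left-hand side, taken between the separate, relaxed molecules of the two sides: that is either member's reaction energy; the level B3LYP-D3(BJ)/def2-SVP and electronic energy are common to the four reaction energies; lower means further towards the negative; at 1.0 kcal/mol or less apart, two reaction energies are too close to call. For the reaction energy in the gas phase the calculation returns -46.9 kcal/mol for the cyanomethyl member and -42.8 kcal/mol for the cyclopropyl member: the cyanomethyl member is lower in reaction energy by 4.1 kcal/mol. In a conductor-like polarizable continuum model of toluene the reaction energy of the cyanomethyl member is -43.6 kcal/mol and that of the cyclopropyl member -39.2 kcal/mol, so that the cyanomethyl member lies 4.4 kcal/mol lower. The difference, the cyclopropyl member's reaction energy less the cyanomethyl member's, is what a formal exchange would cost or give: the cyclopropyl member's reaction forwards together with the cyanomethyl member's backwards. On going from the gas phase to the conductor-like model of toluene the reaction energy of the cyanomethyl member shifts by +3.3 kcal/mol, the one of the cyclopropyl member by +3.6 kcal/mol; with its sign, the difference is +4.1 kcal/mol before and +4.4 kcal/mol after the change, 0.3 kcal/mol apart. In this class, where 289 pairs of 214 reactions are counted, 0.5 kcal/mol is the median size of a difference's change, 3.3 kcal/mol that of a reaction energy's shift; in eight pairs out of ten the change is 0.9 kcal/mol or less; 224 pairs can be ranked in the gas phase, and in the conductor-like model of toluene the ranking is unchanged in 207, reversed in none and lost, as too close, in 17; this pair was itself counted. For one more pair from the class, take the difference in the conductor-like model of toluene to be its value in the gas phase: within 0.9 kcal/mol of that value eight times out of ten; of the 224 ranked pairs the ranking survives in 207; single reaction energies are shifted at least twice as much, 3.3 kcal/mol against 0.5 kcal/mol in the median; whether the continuum model is right in itself, these counts do not say. For this pair the rule is off by 0.3 kcal/mol, a miss within the 0.9 kcal/mol that covers eight pairs in ten; in the gas phase as in the conductor-like model of toluene, the lower reaction energy belongs to the cyanomethyl member.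

How often such an estimate holds was counted on some computed cases of the class; for further cases it may hold less often.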